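The groups at the reacting atoms can be read off the labelled drawing `CCC(=O)c1ccc[c:5]([O:7][C:9](SC)=[S:2])c1>>CCC(=O)c1ccc[c:5]([S:2][C:9](SC)=[O:7])c1`. The step drawn here, read from left to right, is a 1,3 shift of an aryl group from oxygen to sulfur in O-aryl thiono compounds. The reactant `CCC(=O)c1ccc[c:5]([O:7][C:9](=[S:2])SC)c1` is a benzene ring with two substituents in a meta relationship: a propanoyl group, joined to the ring through its ketone carbonyl carbon, and an oxygen atom, O7, on ring carbon C5. C5 carries no hydrogen, and both of its ring neighbours are unsubstituted ring carbons bearing hydrogen; one of these neighbours lies between the two substituents. O7 is a bridging oxygen with two single bonds, one to C5 and one to C9. C9 is a thiocarbonyl carbon with three neighbours: O7, the terminal sulfur S2, held by a double bond, and a second sulfur atom that carries a methyl group. S2 has C9 as its only neighbour. C5 and S2 stand at the two ends of a four-atom chain running through O7 and C9, and they share no bond in the reactant. At C5, the bond C5-O7 breaks and a new bond C5-S2 forms. Within the chain, C9-S2 drops to a single bond and O7-C9 rises to a double bond. In the product `CCC(=O)c1ccc[c:5]([S:2][C:9](=[O:7])SC)c1`, S2 is a bridging sulfur between the ring and C9, and O7 is a terminal carbonyl oxygen on C9. This product holds two carbonyl groups and no carbon-sulfur double bond. In the steps of this class one molecule passes through the saddle point; either barrier is a height above the reactant at its lowest located minimum; energies, harmonic frequencies and geometries are from B3LYP-D3(BJ)/def2-SVP, the gas ideal, 1 atm, 298.15 K. Three terms lead from the electronic barrier to the free energy of activation: zero-point energy, thermal enthalpy, and minus the temperature times the entropy, each as a change. This step's correction, -1.1 kcal/mol, is the barrier in free energy, 38.8 kcal/mol, less the electronic barrier, 39.9 kcal/mol. With 253 of the class's steps counted the median correction is -1.1 kcal/mol; four in five range from -1.8 kcal/mol to -0.4 kcal/mol; the step told here lies inside that range. Once 1.1 kcal/mol was taken off, the electronic barrier came within the margin, 0.7 kcal/mol, of the barrier in free energy in at least four of five counted steps; estimate a further step likewise. Here: 39.9 kcal/mol less 1.1 kcal/mol leaves 38.8 kcal/mol, against 38.8 kcal/mol computed: 0.0 kcal/mol apart, inside the margin.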